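Here is our case for today, so put it on your page as drawn: `O=[c:6]1[o:5][n:3][c:8](-[c:7]2cccc(C3CCC3)c2)[o:9]1>>O=[C:6]=[O:5].c1cc(C2CCC2)c[c:7]([N:3]=[C:8]=[O:9])c1`. What sits on or next to the atoms that react? Start at C8. It carries an aryl group through C7, and C7 is a carbon of a benzene ring. That benzene ring bears a second substituent, a cyclobutyl group, meta to C7. The cyclobutyl group is bonded to no reacting atom. C8 is also bonded to N3 and to O9. And N3? It carries no substituent, and its neighbours are C8 and O5. C6 is a carbonyl carbon: it carries an oxygen outside the ring, one without a label, and it is bonded to O5 and to O9. How big is the heterocycle in the reactant? Five atoms: two carbons, two oxygens and one nitrogen. As drawn, from left to right, this step is a loss of carbon dioxide from a dioxazolone to an isocyanate (the Lossen type).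

Now walk through the bonds one by one. Which bonds have to go? Three bonds break: C7-C8, N3-O5 and C6-O9. Which bond is new? One bond forms, C7-N3. You can read that as a change of partner for the aryl group: C7 is bonded to C8 on the left of the arrow and to N3 on the right.

What becomes of the fragments? On one side you have C6, O5 and the unlabelled oxygen. O5-C6 rises to a double bond, and these three atoms make up the carbon dioxide, `O=C=O`. On the other side you have the aryl group with N3, C8 and O9. C8-O9 rises to a double bond, and N3 stays bonded to C8. That gives you the isocyanate, `[O:9]=[C:8]=[N:3][c:7]1cccc(C2CCC2)c1`, with the chain C7, N3, C8, O9. Where is the cyclobutyl group now? It stands meta to C7, exactly as in the reactant, and none of its bonds is on your list. Check your count: each heavy atom of the reactant turns up in one of the two products.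

A bond's progress is the share made of its change in Wiberg bond order from end to end of the path; the energies, electronic, in the gas phase, at B3LYP-D3(BJ)/def2-SVP, count from the minimum at the reactant end of the path. The barrier comes to 42.2 kcal/mol, the reaction energy to -46.0 kcal/mol. The saddle point in numbers: C7-N3 2.14 Å (bond order 0.18), C7-C8 1.53 Å (bond order 0.84), N3-O5 1.95 Å (bond order 0.34) and C6-O9 2.09 Å (bond order 0.22). At the saddle point the four forming and breaking bonds have come 45% of their way on the mean; its class, 206 steps computed alike, has a median of 45%, with eight of ten from 44% to 46%: this step lies at that median. Up to a reaction energy of -46.1 kcal/mol, their median, these steps make up the more downhill half, with saddle points at a median of 45%; the other half at 45%: within a point of each other: in this class the two halves do not part; this step is of the less downhill half. Three classes computed alike, in the order of their median reaction energies, each with that median and with the median of how far the bonds have come at its saddle points: this step's class, 206 steps: -46.1 kcal/mol, 45%; a 1,3-dipolar cycloaddition of a nitrone to an alkene, 397 steps: -20.2 kcal/mol, 39%; a retro-Diels-Alder loss of an alkene from a bicyclooctadiene to an arene, 108 steps: -5.2 kcal/mol, 51%. In this step's class the bonds have come within one point of the class's median in eight of ten or more of the steps: so much to allow for on a next step of the class.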